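Look at what sits next to the reacting atoms in `O=C1CC[N+:3](=[CH2:7])[N-:6]1.COC(=O)CC[C:4]#[CH:8]>>COC(=O)CC[C:4]1=[CH:8][CH2:7][N:3]2CCC(=O)[N:6]21`. In the five-membered ring of `O=C1CC[N+:3](=[CH2:7])[N-:6]1`, N3 carries the exocyclic methylene C7 and has the positive formal charge. N6 is bonded to N3, has the negative formal charge and sits right beside the ring carbonyl. In `COC(=O)CC[C:4]#[CH:8]`, C8 is the terminal alkyne carbon with its one hydrogen. C4 carries a chain of two methylene groups that ends in the methyl ester. The ring compound has two reacting ends, C7 and N6, and the alkyne has two carbons, which leaves two ways to join them.

On the substituted carbon at nitrogen path, C7-C8 and N6-C4 form, giving `COC(=O)CC[C:4]1=[CH:8][CH2:7][N:3]2CCC(=O)[N:6]12`. On the substituted carbon at carbon path, C7-C4 and N6-C8 form, giving `COC(=O)CC[C:4]1=[CH:8][N:6]2C(=O)CC[N:3]2[CH2:7]1`. In each, C7-N3 drops to a single bond and the alkyne triple bond ends up as the ring double bond. The chain-bearing carbon C4 ends up on N6 in one product and on C7 in the other. Both products keep the ring carbonyl and the ester group untouched.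

From these structures one would expect the polarity of the ring compound to decide the fork. The forecaster reasoned that N6 was the nucleophilic end and C7 the electrophilic end. It thought that the chain on C4 was a mild donor and would make C8 the alkyne carbon best able to accept electrons, a ranking that is probably mistaken, since a donor on C4 tends to make C8 the more nucleophilic carbon instead. It argued that N6 should therefore pair with C8, and that C7 should then take C4. The forecaster pictured N6 as embedded in the ring with the carbonyl oxygen nearby, and it pictured C7 as open. It reasoned that C4 with its chain should meet C7 more readily than N6. The forecaster expected that the substituted carbon at carbon path would have the lower barrier, and it expected a clear gap between the paths.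

Unless something else is named, an energy here is an electronic energy at ωB97M-V/def2-TZVP on geometries from B3LYP-D3(BJ)/def2-SVP in the gas phase and a barrier is counted from the separated molecules. The blind forecast that the substituted carbon at carbon path would have the lower barrier does not hold: the barrier in electronic energy above the separated molecules at ωB97M-V/def2-TZVP//B3LYP-D3(BJ)/def2-SVP in the gas phase on the substituted carbon at nitrogen path, 5.5 kcal/mol, is lower than that on the substituted carbon at carbon path, 9.7 kcal/mol. The blind forecast of 2.5 kcal/mol for the gap by which the substituted carbon at carbon path would lie below the other, both barriers taken in electronic energy above the separated molecules at ωB97M-V/def2-TZVP//B3LYP-D3(BJ)/def2-SVP in the gas phase, came out 6.7 kcal/mol too large.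

The substituted carbon at nitrogen path is favoured over the substituted carbon at carbon path, of the paths computed, and the barrier in electronic energy above the separated molecules at ωB97M-V/def2-TZVP//B3LYP-D3(BJ)/def2-SVP in the gas phase of the substituted carbon at carbon path lies 4.2 kcal/mol above that of the substituted carbon at nitrogen path.

With the barriers in hand, the question moves to the saddle points themselves. The bond orders are of Wiberg's kind, in the IAO basis and the charges are IAO charges, at B3LYP-D3(BJ)/def2-SVP. The transition state is early in both paths. How far have the new bonds come at each saddle point? The mean share of their change in bond order that the two forming bonds have made at the transition state of the substituted carbon at nitrogen path, 28%, and that at the transition state of the substituted carbon at carbon path, 29%, are about the same. And how evenly do the two new bonds share that progress? The synchronicity at the transition state of the substituted carbon at nitrogen path, 0.71, is smaller than that at the transition state of the substituted carbon at carbon path, 0.90.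

Now for the charges on the atoms that are joining up. The substituted carbon at nitrogen path shows C7 with a charge of -0.16 e at the transition state of the substituted carbon at nitrogen path, C8 with a charge of -0.26 e and C4 with a charge of 0.02 e. The substituted carbon at carbon path shows C7 with a charge of -0.18 e at the transition state of the substituted carbon at carbon path, C4 with a charge of -0.10 e and C8 with a charge of -0.18 e. At the ring nitrogen, the charge on N6 at the transition state of the substituted carbon at nitrogen path, -0.31 e, is more negative than that at the transition state of the substituted carbon at carbon path, -0.28 e.

That leaves the products and a second pair of barriers. As for the products, the reaction energy in electronic energy between the separate, relaxed molecules of the two sides at ωB97M-V/def2-TZVP//B3LYP-D3(BJ)/def2-SVP in the gas phase on the substituted carbon at carbon path, -59.5 kcal/mol, is higher than that on the substituted carbon at nitrogen path, -60.8 kcal/mol. For the second pair of barriers, the barrier in electronic energy above the separated molecules at B3LYP-D3(BJ)/def2-SVP in the gas phase on the substituted carbon at carbon path, 4.2 kcal/mol, is higher than that on the substituted carbon at nitrogen path, -1.6 kcal/mol.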